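Take the reactant as drawn, `C[C:6](=[CH2:8])[CH-:2][N+:5]#[C:3]c1ncco1`, and look at what sits on its reacting atoms. C3 carries an oxazole ring and is triply bonded to N5, which holds the positive formal charge. C2, bonded to N5, holds the negative formal charge and one hydrogen. C6 bears a methyl group and is double-bonded to C8, a methylene end. What does all this become? Set the product beside it: `C[C:6]1=[CH:2][N:5]=[C:3](c2ncco2)[CH2:8]1`.

As drawn, from left to right, this step is a 1,5-electrocyclisation of a C-vinyl nitrile ylide.

The product holds a five-membered ring. What has to change? C3-C8 forms, and that new bond closes the ring. In the drawing, C2-C6 rises to a double bond, C3-N5 drops to a double bond and C6-C8 drops to a single bond. Now ask yourself: how long is the forming bond at the transition state, and where between reactant and product does that point lie? Which end of the new bond shifts in charge on the way there?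

The calculation locates a saddle point with a single imaginary frequency of 357i cm-1. The optimised structure shows a C3-C8 distance of 2.43 Å at the transition state; set that beside a C3-C8 distance of 1.51 Å at the product end of the path. Charges are IAO charges and bond orders are Wiberg bond orders in the IAO basis, at B3LYP-D3(BJ)/def2-SVP. On that scale, C3-C8 has made 25% of its change in bond order at the transition state. And the neighbouring bonds? You find C2-C6 with a bond order of 1.29, C6-C8 with a bond order of 1.56 and C2-N5 with a bond order of 1.44. Where, then, does this point lie on the path? This is an early transition state, and the path has a single stage.

Now the charges at the two ends of the new bond. On one end the calculation has a charge of -0.06 e on C3 at the reactant end of the path, set beside a charge of 0.00 e on C3 at the transition state. On the other it has a charge of -0.31 e on C8 at the reactant end of the path, set beside a charge of -0.32 e on C8 at the transition state.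

How high is the climb? Energies are given in electronic energy at ωB97M-V/def2-TZVP//B3LYP-D3(BJ)/def2-SVP in the gas phase, unless something else is named, and a barrier is counted from the minimum at the reactant end of the path. On that footing the calculation gives a barrier of 10.3 kcal/mol above the minimum at the reactant end of the path, in electronic energy at ωB97M-V/def2-TZVP//B3LYP-D3(BJ)/def2-SVP in the gas phase. Where does the step end? It ends with a reaction energy of -53.0 kcal/mol between the minima at the two ends of the path, in electronic energy at ωB97M-V/def2-TZVP//B3LYP-D3(BJ)/def2-SVP in the gas phase.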